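`CC[N:9](/[CH:8]=[N:1]/COC)[C:2](C)=O`

The forecaster pictured N1 in `CC[N:9](/[CH:8]=[N:1]/COC)[C:2](C)=O>>CC/[N:9]=[CH:8]/[N:1](COC)[C:2](C)=O` as a nucleophilic nitrogen that should reach over to attack C2. It reasoned that C2-N9 should lengthen and break during that attack.

The step drawn here, read from left to right, is a 1,3-shift of an acyl group between the two nitrogens of an amidine.

What do the drawn structures fix? In the reactant, C2 is the carbonyl carbon of the acetyl group and is bonded to N9, which also bears the ethyl group. N1 bears the methoxymethyl group and is joined to C8 by a double bond. In the product, C2 is bonded to N1, and the double bond runs from C8 to N9. So C2-N1 forms and C2-N9 breaks, while N9-C8 rises to a double bond and C8-N1 drops to a single bond.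

What should the climb cost? The forecaster reasoned that an electrophilic carbonyl carbon and a good nucleophile should make this transfer easy compared with an alkyl shift. It thought that the ring through C2, N9, C8 and N1 should add to the cost. It also thought that the loss of amide conjugation should add to it. The forecaster judged that these opposing pulls should settle the barrier at a single estimate.

Where on the path should the saddle point lie? The forecaster reasoned that the two ends are nearly the same molecule, so the transition state should be central. It expected C2-N1 and C2-N9 to be of similar length at that point, each stretched beyond a normal amide bond. It expected the forming bond to be marginally the longer of the two.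

How high is the climb in the calculation? What follows is free energy (low modes after Grimme, 1 M) at ωB97M-V/def2-TZVP on geometries from B3LYP-D3(BJ)/def2-SVP in the gas phase, with each barrier counted from the reactant at its lowest located minimum, wherever nothing else is named. Two of the continuum treatments offer a first look at the surroundings. Going from the gas phase to the SMD (solvation model based on density) continuum model of acetonitrile at B3LYP-D3(BJ)/def2-SVP, in electronic energy, lowers the barrier, counted from the reactant at its lowest located minimum, by 1.8 kcal/mol. A second medium enters the same way: going from the gas phase to the SMD (solvation model based on density) continuum model of toluene at B3LYP-D3(BJ)/def2-SVP, in electronic energy, lowers the barrier, counted from the reactant at its lowest located minimum, by 1.4 kcal/mol. For the height itself, one set of structures, the saddle point and the minima on both sides as optimised at B3LYP-D3(BJ)/def2-SVP, gives a barrier in free energy (low modes after Grimme, 1 M) above the reactant at its lowest located minimum in the gas phase of 38.1 kcal/mol at B3LYP-D3(BJ)/def2-SVP, 41.3 kcal/mol at M06-2X/6-31G(d), 41.9 kcal/mol at M06-2X/def2-TZVP, 38.4 kcal/mol at ωB97X-D/6-311+G(d,p) and 39.6 kcal/mol at ωB97M-V/def2-TZVP. The blind forecast of 29.0 kcal/mol for the barrier in free energy (low modes after Grimme, 1 M) above the reactant at its lowest located minimum at ωB97M-V/def2-TZVP//B3LYP-D3(BJ)/def2-SVP in the gas phase was 10.6 kcal/mol too low.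

How far apart do the reacting atoms stand at the top? The breaking bond starts as C2-N9 at 1.41 Å at the reactant end of the path, and the optimised saddle point has C2-N9 at 1.73 Å at the transition state. The forecast of 1.90 Å for C2-N9 was 0.17 Å too long. The forming bond ends as C2-N1 at 1.41 Å at the product end of the path, and the saddle point has C2-N1 at 1.77 Å at the transition state. The forecast of 1.96 Å for C2-N1 was 0.19 Å too long. Set side by side, C2-N9 at the transition state, 1.73 Å, is shorter than C2-N1, 1.77 Å.

What remains is the electronic side of the saddle point, and it needs a measure: by bond order is meant the Wiberg bond order in the IAO basis, by charge the IAO charge, at B3LYP-D3(BJ)/def2-SVP. For the nitrogen that loses the acetyl group, the calculation sets -0.16 e on N9 at the reactant end of the path beside -0.22 e on N9 at the transition state. For the nitrogen that receives it, the comparison is -0.35 e on N1 at the reactant end of the path beside -0.29 e on N1 at the transition state.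

How far has each bond come at the top? The two bonds to C2 show a C2-N1 bond order of 0.55 and a C2-N9 bond order of 0.58. Within the amidine unit stand an N9-C8 bond order of 1.50 and a C8-N1 bond order of 1.41. C2-N1 has covered 50% of the way to its product bond order. For the partner bond, C2-N9 has covered 47% of the way to its product bond order. The two forming and breaking bonds have made 49% of their change in bond order on average. The balance between the two comes to a synchronicity of 0.98 at the transition state. The blind forecast that the transition state would be central holds: the saddle point is central.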